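`C[O:7][CH2:2][C@@H:3](C)[OH:6]`

Which bonds have to be made and broken between C2, C3, O6 and O7 in `C[O:7][CH2:2][C@@H:3](C)[OH:6]>>C[O:7][C@@H:3](C)[CH2:2][OH:6]`? The bonds that change in this step: two carbon-oxygen bonds form and two carbon-oxygen bonds break; the members of its class, steps that start from one molecule, drawn from two public data sets and recomputed here, share this pattern. The sorting looks at the changing bonds and at which of them share an atom, at nothing beyond in the molecule; the members hold up to 9 non-hydrogen atoms. You can read the changes straight off the labels: C3-O7 forms, C2-O6 forms, C3-O6 breaks and C2-O7 breaks. What is the reactant? It is an open chain of three carbons with a methyl ether at one end and a secondary alcohol on the neighbouring carbon. C2 is the methylene carbon, bonded to C3 and to O7, and O7 carries a methyl group. What sits on C3? You find a methyl group, one hydrogen and the hydroxyl oxygen O6, and the drawing marks C3 as a stereocentre. O6 carries the hydroxyl hydrogen. At the saddle point the reacting atoms C2, C3, O6 and O7 form a ring of four atoms. And the product? It is a primary alcohol with a methyl ether on the neighbouring carbon: C2 now bears the hydroxyl group and two hydrogens, and C3 bears the methoxy group beside its methyl group and hydrogen. Geometries from B3LYP-D3(BJ)/def2-SVP; on them electronic energies in the gas phase, barriers from the minimum at the reactant end of the path. 95.2 kcal/mol at M06-2X/def2-TZVP, 89.3 kcal/mol at ωB97M-V/def2-TZVP: this step's barrier moves by -5.9 kcal/mol between the two. Over 127 steps of the class, computed alike, that change has a median of -5.4 kcal/mol; its middle eight tenths run from -6.3 kcal/mol to -3.8 kcal/mol: this step lies inside that span. For a next step of this class computed alike, add the class's median to its barrier at M06-2X/def2-TZVP and allow 1.6 kcal/mol either way for the barrier at ωB97M-V/def2-TZVP: in the class itself that held for eight of ten or more of the steps. This step's own barriers, 95.2 kcal/mol at M06-2X/def2-TZVP and 89.3 kcal/mol at ωB97M-V/def2-TZVP, differ by 5.9 kcal/mol; once the median is added the distance is 0.5 kcal/mol (the sum: 89.8 kcal/mol): within the allowance. This step belongs to the 127 steps counted.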